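The forecaster thought of the soft, negatively charged sulfur in `O=[C:1](c1sccc1)/[CH:6]=[CH:9]/CCc1ccccc1.C(CO)[S-:4]>>c1c(cccc1)CC[C@H:9](/[CH:6]=[C:1](\c1cccs1)[O-])[S:4]CCO` and pictured it attacking C9 of the substrate. The reaction is a conjugate addition of a thiolate to an unsaturated carbonyl compound. As drawn, C9-S4 forms, C6-C9 and the carbonyl C1-O bond fall to single bonds and C1-C6 rises to a double bond, and the negative charge stands on the oxygen of the product.

What should set the barrier? The forecaster reasoned that in the gas phase desolvation would play no part. It pictured the hydroxyethanethiolate held by weak contacts and probably by its own hydroxyl group. It expected some of that stabilisation to be given up as sulfur committed to C9. The forecaster judged both the hydroxyethanethiolate and the enolate to be stabilised anions. It thought the thienyl ring on C1 would help to spread the charge on the enolate, a mistake as far as resonance goes, since the ring is cross-conjugated and the charge is shared between the enolate oxygen and C6. The forecaster expected the same ring to reduce the electrophilicity of the substrate slightly by donating into the carbonyl group. It expected the alkyl chain on C9 to raise the barrier a little. The forecaster inferred a figure for the barrier from these points.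

How long should C9-S4 be at the saddle point? The forecaster reasoned that sulfur bonds were long. It expected a transition state roughly central but somewhat early. It expected C9-S4 to be stretched beyond its length in the product.

Now the barrier itself. Numbers mean gas-phase electronic energy, counted from the two partners' complex. A neural network potential named OrbMol v2 provided energies and geometries. The potential mimics ωB97M-V/def2-TZVPD. A small network taught on like steps at the potential's target DFT level corrected geometries and energies alike. The climb comes out as a 7.5 kcal/mol barrier; the blind forecast of 7.0 kcal/mol for the barrier was 0.5 kcal/mol too low. The start is one located arrangement of the partners, in one conformer, which need not be the lowest.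

What of the product in energy? The calculation yields an energy change of 3.7 kcal/mol, from one end of the path to the other.

Now the bonds at the transition state. Wiberg bond orders and charges come from GFN2-xTB. The computed structure has a bond order of 0.43 for C9-S4 in the transition structure, a bond order of 1.44 for C6-C9 and a bond order of 1.24 for C1-C6.

Where has the charge gone? The hydroxyethanethiolate has given up electron density at the saddle point, and the substrate has taken up electron density at the saddle point.

What remains is the length of C9-S4. The calculation shows a C9-S4 length of 1.91 Å in the path's last minimum. The saddle point shows C9-S4 of length 2.35 Å at the saddle point; the forecast of 2.42 Å for C9-S4 turned out 0.07 Å too long. A hydrogen bond that is not drawn joins a hydroxyl hydrogen to S4 at all three points. The saddle point lies below the separated partners.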